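In `COC[C@:8]1(C)[CH2:5][C:4](=O)[O:1]1>>COC[C:8](C)=[CH2:5].O=[C:4]=[O:1]` two bonds have to break, C5-C4 and C8-O1, and no pair of atoms that stood apart in the reactant has to join. What about the other two ring bonds? C5-C8 rises to a double bond and O1-C4 rises to a double bond.

Now read the reactant with me. You have a four-membered ring made of O1, C4, C5 and C8. C4 is the carbonyl carbon: it carries a second oxygen outside the ring, and O1 joins it to C8. C5 is a methylene group between C4 and C8. C8 carries a methyl group and a methoxymethyl group besides its two ring bonds, so it has four different neighbours and is a stereocentre as drawn.

Where does each ring atom go? Follow O1: it loses C8 and stays on C4. C4 loses C5 and keeps its two oxygens, and that unit leaves as carbon dioxide, `O=C=O`. C5 and C8 stay bonded to each other and become the two ends of the double bond in the alkene `[CH2:5]=[C:8](C)COC`. C5 is now a methylene end, and C8 has three neighbours, so the stereocentre of the reactant is gone. The methyl group and the methoxymethyl group ride along on C8, and the drawing shows no bond changing inside them. The carbonyl oxygen outside the ring keeps its double bond on both sides of the arrow. How many molecules are involved? One goes in and two come out, and no atom carries a formal charge on either side.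

How high is the barrier to this fragmentation? Each number in a solvent rests on single points at the gas-phase geometries, in electronic energy at B3LYP-D3(BJ)/def2-SVP, and is set against the gas phase; the barrier is counted from the minimum at the reactant end of the path; up to 0.5 kcal/mol counts as about the same. For this step the calculation finds a barrier of 33.8 kcal/mol in the gas phase. In acetonitrile the conductor-like model lowers the barrier by 4.4 kcal/mol and SMD lowers it by 4.2 kcal/mol. In toluene the conductor-like model lowers the barrier by 2.3 kcal/mol and SMD lowers it by 1.9 kcal/mol. Of the two solvents in the conductor-like model, acetonitrile gives the lower barrier, by 2.1 kcal/mol. The charges are IAO charges. The labelled atoms are O1, C4, C5 and C8, the ring atoms of the reactant as drawn: C5-C4 and C8-O1 break, and C5-C8 and O1-C4 each rise to a double bond. Signs aside, the labelled atoms bear 0.28 e more charge at the transition state than at the reactant end of the path. Of every 100 steps computed alike whose labelled atoms bear over 0.10 e more charge, signs aside, at the transition state, acetonitrile in the conductor-like model lowers the barrier in 71, leaves it about the same in 20 and raises it in 9: this step is one of the 71 with the lower barrier; in SMD acetonitrile lowers this step's barrier.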